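Question: in the step `C/C=[C:3](N)/[C:2](=[CH:7]\C)[NH2:8]>>C/C=[C:3](\N)[CH:7](C)[C-:2]=[NH2+:8]`, which bonds change, and what barrier does the calculation give for it?

The answer starts with C3-C7, which has to be made, and C2-C3, which has to be broken. What is called its class here: steps of two public data sets, computed anew, whose bonds form, break and change in order between the same elements and in the same pattern as this one's.

The reactant is an uncharged diene with an unbranched chain of six carbons. Its two inner carbons, C2 and C3, are joined by the single bond that is to break, and each of them carries an amino group: the one on C2 has N8 as its nitrogen, and the one on C3 stands unlabelled. Each inner carbon also carries one of the two double bonds. That of C2 runs out to C7, which bears a hydrogen and a methyl group; that of C3 runs to an unlabelled carbon, which also bears a hydrogen and a methyl group. C2 and C3 carry no hydrogen.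

In the step C3 leaves C2 and bonds to C7, the other neighbour of C2 along the chain. C3 takes along its amino group and its double bond to the unlabelled carbon. C2-C7 drops to a single bond, and C2-N8 rises to a double bond. No hydrogen changes its atom.

The product is an open-chain molecule with a branch at C7, where the new bond C3-C7 stands. C7 now bears four single bonds: to C2, to C3, to its hydrogen and to its methyl group. C2 has two neighbours, C7 and N8, and is drawn with a formal negative charge; N8 keeps its two hydrogens and is drawn with a formal positive charge, and the molecule as a whole stays uncharged. At the saddle point three of the labelled atoms, C2, C3 and C7, form a ring, and C2-N8 lies outside it.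

Gas phase, electronic energies, barriers from the minimum at the reactant end of the path; the geometries come from B3LYP-D3(BJ)/def2-SVP. At B3LYP/def2-SVP this step's barrier is 72.7 kcal/mol, at B3LYP-D3(BJ)/def2-SVP 73.0 kcal/mol: a move by +0.3 kcal/mol. The 116 steps of its class computed alike show -0.1 kcal/mol in the median for that change, eight of ten between -0.6 kcal/mol and +0.3 kcal/mol: this step lies at the upper edge of that span. A small median move, -0.1 kcal/mol: what counts on a next step of this class computed alike is the allowance, 0.5 kcal/mol around the barrier at B3LYP/def2-SVP with the median added: it held in eight of ten or more of these steps. For this step too the sum came within the allowance: 72.6 kcal/mol, 0.4 kcal/mol from its barrier at B3LYP-D3(BJ)/def2-SVP; taken as it is, the barrier at B3LYP/def2-SVP misses that at B3LYP-D3(BJ)/def2-SVP by 0.3 kcal/mol; this step is itself among the 116 steps counted.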